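`[H]/N=[CH:6]\CC(C)N.O=[C:3]=[CH2:4]`

The reacting carbon C6 of `[H]/N=[CH:6]\CC(C)N` bears the hydrogen H6, a double bond to an imine nitrogen that carries its own hydrogen, and a methylene group leading on to a carbon with a methyl group and an amino group. The partner `O=[C:3]=[CH2:4]` is ketene: its central carbon C3 bears a double bond to oxygen and a double bond to C4, and C4 is a methylene end with two hydrogens. Neither molecule carries a formal charge, and neither contains a ring as drawn. The step as drawn is `[H]/N=[CH:6]\CC(C)N.O=[C:3]=[CH2:4]>>[H]/N=[C:6](\CC(C)N)[C:3](=O)[CH3:4]`. This step is classed by the bonds that change in it: a carbon-carbon bond forms, a carbon-hydrogen bond forms, a carbon-hydrogen bond breaks and a carbon-carbon double bond becomes a single bond; the other members are steps that start from two molecules, taken from a public data set and computed anew, that share this pattern. The sorting looks at the changing bonds and at which of them share an atom, at nothing beyond in the molecules; the members hold up to 10 non-hydrogen atoms. The hydrogen H6 passes from one carbon to another: C6-H6 breaks and C4-H6 forms. The central carbon of the ketene attaches to the imine carbon, where C3-C6 forms, and C4-C3 drops to a single bond. At the saddle point, C3, C4, C6 and H6 make up a ring of four atoms. In the product `[H]/N=[C:6](\CC(C)N)[C:3]([CH3:4])=O`, C6 now bears an acetyl group in place of its hydrogen, with C3 as the carbonyl carbon of that group, and C4 is a methyl carbon with the former H6 as its third hydrogen. Counted from the separated molecules: electronic energies, gas phase, geometries from B3LYP-D3(BJ)/def2-SVP throughout. This step's barrier reads 55.8 kcal/mol at B3LYP-D3(BJ)/def2-SVP and 61.9 kcal/mol at ωB97M-V/def2-TZVP, a move by +6.1 kcal/mol. Among the 86 steps of its class computed alike the median move is +3.6 kcal/mol; between +1.1 kcal/mol and +5.8 kcal/mol lie eight of ten: this step lies over the upper end of that span. The barrier at ωB97M-V/def2-TZVP of a next step computed alike is estimated by its barrier at B3LYP-D3(BJ)/def2-SVP with the class's median added, give or take 2.5 kcal/mol: of the steps counted, eight of ten or more bear that out. This step's own barriers, 55.8 kcal/mol at B3LYP-D3(BJ)/def2-SVP and 61.9 kcal/mol at ωB97M-V/def2-TZVP, differ by 6.1 kcal/mol; with the median added the sum reads 59.4 kcal/mol and misses by 2.5 kcal/mol: within the allowance; the allowance is the greater distance from the median to an end of the span, so a step past the end nearer the median may still lie within it. The 86 steps counted include this step.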